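`CC(C)[C:2](=[O:3])[CH2:4][Si:8](C)(C)C`

Si8-O3 has to be made and Si8-C4 has to be broken: in which molecules do these bonds lie? The step is drawn as `CC(C)[C:2](=[O:3])[CH2:4][Si:8](C)(C)C>>CC(C)[C:2]([O:3][Si:8](C)(C)C)=[CH2:4]`.

The step drawn here, read from left to right, is a 1,3-shift of a silyl group from carbon to oxygen.

What is the molecule on the left? `CC(C)[C:2](=[O:3])[CH2:4][Si:8](C)(C)C` is a ketone. C2 is its carbonyl carbon, joined by a double bond to O3, and it also carries an isopropyl group and the methylene carbon C4. C4 holds two hydrogens and Si8, and Si8 bears three methyl groups. In this molecule O3 is bonded to C2 alone.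

What is the molecule on the right? `[CH2:4]=[C:2]([O:3][Si:8](C)(C)C)C(C)C` is a silyl enol ether and an isomer of the ketone. C2 carries the isopropyl group and O3, and it is joined by a double bond to C4, now a methylene end with its two hydrogens. O3 stands between C2 and Si8, and the trimethylsilyl group hangs on that oxygen.

What changes at each bond? Si8-C4 breaks, and Si8 passes from C4 to O3, where Si8-O3 forms. C2-O3 drops to a single bond. C4-C2 rises to a double bond.

One set of geometries, optimised at B3LYP-D3(BJ)/def2-SVP, serves both levels; reaction energies are differences between the reactant and the product, each at its lowest located minimum; the energies are electronic, in the gas phase. This step's reaction energy reads -7.6 kcal/mol at B3LYP-D3(BJ)/def2-SVP and -9.9 kcal/mol at B3LYP-D3(BJ)/def2-TZVP; the shift is -2.3 kcal/mol. Within the class, over 203 counted steps, the shift has its median at -2.5 kcal/mol; -3.3 kcal/mol to -1.8 kcal/mol holds eight of ten; this step is among those counted and lies inside that span. For a further step of this class, the estimate of the reaction energy at B3LYP-D3(BJ)/def2-TZVP is the value at B3LYP-D3(BJ)/def2-SVP less 2.5 kcal/mol; the margin is 0.8 kcal/mol (how far the span above reaches from its median); what the margin covers is the shift's spread among the counted steps, not the error of either level. This step by the rule: -7.6 kcal/mol less 2.5 kcal/mol comes to -10.1 kcal/mol; at B3LYP-D3(BJ)/def2-TZVP the calculation gives -9.9 kcal/mol; the difference, 0.2 kcal/mol, is inside the margin.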